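Let us put on the board what the forecaster could see, and what not. It could see the two drawn molecules, the list of bonds that change, and the question asked. It could see no energy, no length and no charge from any calculation. For names, partner A is `C[N-:7][N+:6]#[C:5]C(F)(F)F`, which bears C5, N6 and N7, and partner B is `C/[CH:3]=[CH:8]/OC`, which bears C3 and C8. As drawn, C5 bears the trifluoromethyl group and N7 bears a methyl group and the formal negative charge, with N6 between them carrying the formal positive charge. In the other molecule C8 bears the methoxy group and C3 a methyl group. C5-C3 forms and N7-C8 forms, so a five-membered ring closes, made of C5, N6, N7, C8 and C3.

Now the reasoning from the structures alone. The forecaster reasoned that the trifluoromethyl group pulls electron density out of its molecule and makes C5 the electrophilic end. It reasoned that the methoxy group pushes density into the double bond and puts the main donor weight on C3. The forecaster concluded that the pairing of C3 with C5 should carry the main interaction, so that this contact should be the tighter of the two at the saddle point. The forecaster thought that N7 would find its natural partner in C8. It expected that contact to be the longer one. On the energy, the forecaster argued that the match between the two molecules is good and that bending toward the alkene should cost little, so the barrier should be low. It also expected a strong release of heat, since two pi bonds would be traded for two sigma bonds and a ring. From a low barrier and that release of heat the forecaster inferred that the transition state should be early, with long forming bonds.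

We turn to the optimised saddle point and start with geometry. The reacting atoms form a ring of five atoms there, and the vibrational analysis shows a single imaginary frequency of 267i cm-1. The carbon-carbon contact comes out as C5-C3 at 2.27 Å at the transition state. The forecast of 2.15 Å for C5-C3 came out 0.12 Å too short, which counts as a hit. For the nitrogen-carbon contact the structure has N7-C8 at 2.77 Å. On that distance, the forecast of 2.55 Å for N7-C8 came out 0.22 Å too short.

How far have the bonds come? A word on definitions here: charges are IAO charges and bond orders are Wiberg bond orders in the IAO basis, at B3LYP-D3(BJ)/def2-SVP. In those terms C5-C3 stands at 25% of its change in bond order at the transition state, and N7-C8 stands at 10% of its change in bond order. We can also note that on average the two forming bonds stand at 17% of their change in bond order. As to where the saddle point lies on the path, the blind forecast that the transition state would be early holds: this is an early transition state.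

What does it cost each molecule to reach this geometry? Before any energy goes on the board we fix the convention: what follows is enthalpy at ωB97X-D/def2-TZVP on geometries from B3LYP-D3(BJ)/def2-SVP in the gas phase wherever nothing else is named, with each barrier counted from the separated molecules. Splitting the saddle point into its two pieces, we find that the electronic distortion energy of partner B at B3LYP-D3(BJ)/def2-SVP in the gas phase, 3.6 kcal/mol, is smaller than that of partner A, 11.3 kcal/mol. Set against these costs is an electronic interaction energy of -14.6 kcal/mol between the two distorted partners at the transition state at B3LYP-D3(BJ)/def2-SVP in the gas phase.

The product side of the ledger shows a reaction energy of -68.5 kcal/mol in enthalpy between the separate, relaxed molecules of the two sides at ωB97X-D/def2-TZVP//B3LYP-D3(BJ)/def2-SVP in the gas phase.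

That leaves the height of the climb itself. The calculation finds an 8.0 kcal/mol barrier in enthalpy above the separated molecules at ωB97X-D/def2-TZVP//B3LYP-D3(BJ)/def2-SVP in the gas phase. The blind forecast of 7.5 kcal/mol for the barrier in enthalpy above the separated molecules at ωB97X-D/def2-TZVP//B3LYP-D3(BJ)/def2-SVP in the gas phase came out 0.5 kcal/mol too low, which counts as a hit.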